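Let us begin with what the forecaster could see, and what it could not. The forecaster had the two structures, the bonds that change, the level, the medium and the question in front of it; it had no number of the calculation. We write the reaction on the board: `c1ccc([N-:7][N+:6]#[CH:8])cc1.O=C(C(F)(F)F)[CH:4]=[CH2:9]>>O=C(C(F)(F)F)[C@@H:4]1[N:7](c2ccccc2)[N:6]=[CH:8][CH2:9]1`. As drawn, from left to right, this step is a 1,3-dipolar cycloaddition of a nitrile imine to an alkene. Partner A is `[CH:8]#[N+:6][N-:7]c1ccccc1`, which bears N6, N7 and C8, and partner B is `[CH2:9]=[CH:4]C(=O)C(F)(F)F`, which bears C4 and C9. Reading the drawing, we have a phenyl group on N7, one hydrogen on C8, and a trifluoroacetyl group on C4 of the alkene, whose other carbon, C9, is a methylene end. Two bonds form, C8-C9 and N7-C4, and a ring of five atoms closes. C9-C4 drops to a single bond, and the triple bond C8-N6 of the drawing becomes the double bond of the ring.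

Now we follow the forecaster's reasoning from those drawings. The forecaster reasoned that the trifluoroacetyl group would leave the alkene strongly polarized and electron-poor. It reasoned that partner A should then interact well with that alkene and that the barrier should lie below that of an unactivated alkene. The forecaster expected the polarization to give an asynchronous transition state. It reasoned that C8-C9 should form well ahead of N7-C4 because N7 would be the weaker nucleophilic end and C4 the conjugated carbon. The forecaster reasoned that two new sigma bonds should make the step strongly exothermic and that the transition state should therefore be early.

We turn to the calculation now, taking one item at a time, and we start with the geometry. Take the carbon-carbon contact. The optimised structure has a C8-C9 distance of 2.31 Å at the transition state. The forecast of 2.20 Å for C8-C9 turned out 0.11 Å too short, which counts as a hit. The nitrogen-carbon contact comes next on the board, and the same structure has an N7-C4 distance of 2.68 Å. The forecast of 2.60 Å for N7-C4 turned out 0.08 Å too short, which counts as a hit. For scale, we set beside these a C8-C9 distance of 1.51 Å at the product end of the path and an N7-C4 distance of 1.47 Å.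

Distances alone leave us asking how far the electrons have gone. By bond order is meant the Wiberg bond order in the IAO basis, by charge the IAO charge, at B3LYP-D3(BJ)/def2-SVP. The two forming bonds show C8-C9 with a bond order of 0.26 at the transition state and N7-C4 with a bond order of 0.10. Among the bonds already present in the partners we find C8-N6 with a bond order of 2.12, C9-C4 with a bond order of 1.64 and N6-N7 with a bond order of 1.49. The path runs in one stage, and along the path N7-C4 lags behind C8-C9. In the calculation, C8-C9 has covered 23% of the way to its product bond order at the transition state, and N7-C4 has covered 9% of the way to its product bond order. On average the two forming bonds stand at 16% of their change in bond order, with a synchronicity of 0.58 at the transition state. The blind forecast that the transition state would be early holds: the transition state is early.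

We need energies on the board from here on. Energies are given in electronic energy at ωB97M-V/def2-TZVP//B3LYP-D3(BJ)/def2-SVP in the gas phase and a barrier is counted from the complex of the two partners, unless something else is named. Which way does charge go as the partners meet? Partner A has given up 0.13 e of charge at the transition state, and partner B has taken up 0.13 e of charge at the transition state. Turning to the frontier orbitals, the gap from the HOMO of partner B to the LUMO of partner A at B3LYP-D3(BJ)/def2-SVP, 6.4 eV, is larger than the gap from the HOMO of partner A to the LUMO of partner B at B3LYP-D3(BJ)/def2-SVP, 3.3 eV.

Pulling each partner into its shape at the transition state has a price. The electronic distortion energy of partner A at B3LYP-D3(BJ)/def2-SVP in the gas phase, 5.7 kcal/mol, is larger than that of partner B, 2.7 kcal/mol. Against that price we write an electronic interaction energy of -14.6 kcal/mol between the two distorted partners at the transition state at B3LYP-D3(BJ)/def2-SVP in the gas phase. For the step as a whole we write down a reaction energy of -58.3 kcal/mol at ωB97M-V/def2-TZVP//B3LYP-D3(BJ)/def2-SVP in the gas phase, in electronic energy, between the minima at the two ends of the path. That leaves the height of the pass, where the calculation gives a barrier of 5.1 kcal/mol at ωB97M-V/def2-TZVP//B3LYP-D3(BJ)/def2-SVP in the gas phase, in electronic energy, above the complex of the two partners. The blind forecast of 8.5 kcal/mol for the barrier in electronic energy above the complex of the two partners at ωB97M-V/def2-TZVP//B3LYP-D3(BJ)/def2-SVP in the gas phase turned out 3.4 kcal/mol too high.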